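What does this step do to its atoms, and what margin should I keep on a further step of the same sort?

Begin with the groups at the reacting atoms, as drawn in `C=[C:5](C)[CH:7](C)[C:3](N)=[O:8]>>C=[C:5](C)[O:8]/[C:3](N)=[CH:7]\C`: C3 is a carbonyl carbon bearing an amino group, and beside it stands C7, which bears one hydrogen and a methyl group. What changes in this step is this: a carbon-oxygen bond forms, a carbon-carbon bond breaks, a carbon-carbon single bond becomes a double bond and a carbon-oxygen double bond becomes a single bond; the class of this step holds steps that start from one molecule, taken from two public data sets and computed anew, that share one pattern of such changes with it. In the steps of one class the same bonds change and the same ones share an atom; the members have at most 10 non-hydrogen atoms.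

Now let us put labels on those changes. The reactant is a primary amide with a branched carbon chain: the carbonyl oxygen O8 sits on C3, and C7 links C3 to C5. C5 is an alkene carbon, carrying a methyl group and a double bond to a terminal methylene. The new carbon-oxygen bond joins the carbonyl oxygen to this alkene carbon: C5-O8 forms. The carbon-carbon bond that breaks is C7-C5, the link between the alkene carbon and the carbon beside the carbonyl. C7-C3 rises to a double bond, and C3-O8 drops to a single bond. At the saddle point the reacting atoms C5, C7, C3 and O8 form a ring of four atoms. The product is an ether whose oxygen O8 stands between two alkene carbons, C5 and C3, and C3 bears the amino group on its new double bond to C7.

Measured from the minimum at the reactant end of the path, the two barriers share one level, B3LYP-D3(BJ)/def2-SVP, which also gave geometries and harmonic frequencies; the gas counts as ideal, 1 atm, 298.15 K; in this class one molecule passes through the saddle point. Zero-point energy, thermal enthalpy and entropy all change on the way up; the first two changes, and minus the temperature times the third, make the electronic barrier a free energy of activation. In electronic energy the barrier is 83.3 kcal/mol, in free energy 81.4 kcal/mol: this step's correction comes to -1.9 kcal/mol. Over 244 counted steps of the class: a median correction of -1.8 kcal/mol, -3.2 kcal/mol to -0.4 kcal/mol for four in five; this step's correction lies inside that range. An estimate for a further step of the class: its electronic barrier with 1.8 kcal/mol taken off, give or take 1.4 kcal/mol; at least four counted steps in five bear that out. 83.3 kcal/mol less 1.8 kcal/mol leaves 81.5 kcal/mol; computed: 81.4 kcal/mol; the gap, 0.1 kcal/mol, lies inside the margin.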